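Start with what you can read off the drawing, before any energy comes in: `CC[N:5]=[N+:4]=[N-:3].C/[CH:6]=[CH:7]\[N+](=O)[O-]>>CC[N:5]1[N:4]=[N:3][C@@H:6](C)[C@H:7]1[N+](=O)[O-]`. On the left stand two molecules. The ethyl group sits on N5 at one end of the azide, N4 stands in the middle, and N3 is the bare terminal nitrogen. On the alkene, C6 carries a methyl group and C7 carries the nitro group. What has to change? N5-C7 forms and N3-C6 forms, so two new bonds close a ring of five atoms: N5, N4, N3, C6 and C7. C7-C6 drops to a single bond, and so does N5-N4. The step drawn here, read from left to right, is a 1,3-dipolar cycloaddition of an azide to an alkene.

What would you predict with only these structures in hand? The forecaster reasoned that the nitro group would polarize the alkene and make C6 the electrophilic site. It mistook N3 for the nucleophilic end, which in an azide is the substituted nitrogen, here N5. The forecaster expected the methyl group on C6 to work mildly against the reaction. It judged an alkyl azide to be an unactivated partner. For the energy of the whole step, the forecaster reasoned that trading pi bonds for sigma bonds in a ring should release energy. The azide giving up its cumulated bonding should take some of that back.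

So how high is the saddle point? You need to fix the terms of the count: unless something else is named, an energy here is an electronic energy at ωB97M-V/def2-TZVP on geometries from B3LYP-D3(BJ)/def2-SVP in the gas phase and a barrier is counted from the separated molecules. The calculation gives a barrier of 17.6 kcal/mol above the separated molecules, in electronic energy at ωB97M-V/def2-TZVP//B3LYP-D3(BJ)/def2-SVP in the gas phase. The blind forecast of 20.0 kcal/mol for the barrier in electronic energy above the separated molecules at ωB97M-V/def2-TZVP//B3LYP-D3(BJ)/def2-SVP in the gas phase lies 2.4 kcal/mol over the calculated value.

Is that the only number you can call the barrier? Go through the kinds of energy one at a time. Include the zero-point energy and you reach a barrier of 19.0 kcal/mol above the separated molecules, in electronic energy with zero-point energy at ωB97M-V/def2-TZVP//B3LYP-D3(BJ)/def2-SVP in the gas phase. Enthalpy comes next, and there you find a barrier of 18.3 kcal/mol above the separated molecules, in enthalpy at ωB97M-V/def2-TZVP//B3LYP-D3(BJ)/def2-SVP in the gas phase. The free energy of activation is the difference in Gibbs free energy between the transition state and the starting point, the quantity that enters the rate constant. Here the step shows a barrier of 32.8 kcal/mol above the separated molecules, in free energy (harmonic, 1 atm) at ωB97M-V/def2-TZVP//B3LYP-D3(BJ)/def2-SVP in the gas phase. Treat the low modes differently and you read a barrier of 32.7 kcal/mol above the separated molecules, in free energy (low modes after Grimme, 1 atm) at ωB97M-V/def2-TZVP//B3LYP-D3(BJ)/def2-SVP in the gas phase. Now go back to the harmonic treatment and change the standard state, which gives a barrier of 30.9 kcal/mol above the separated molecules, in free energy (harmonic, 1 M) at ωB97M-V/def2-TZVP//B3LYP-D3(BJ)/def2-SVP in the gas phase. With both changes in place you have a barrier of 30.8 kcal/mol above the separated molecules, in free energy (low modes after Grimme, 1 M) at ωB97M-V/def2-TZVP//B3LYP-D3(BJ)/def2-SVP in the gas phase.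

From where do you count? So far the zero has been the two separated molecules. The other zero is the complex that the two form, and there you find a barrier of 23.3 kcal/mol above the complex of the two partners, in electronic energy at ωB97M-V/def2-TZVP//B3LYP-D3(BJ)/def2-SVP in the gas phase. Its free-energy counterpart is a barrier of 26.6 kcal/mol above the complex of the two partners, in free energy (harmonic, 1 M) at ωB97M-V/def2-TZVP//B3LYP-D3(BJ)/def2-SVP in the gas phase.

Where does the step lead? The path closes with a reaction energy that comes to -28.2 kcal/mol between the minima at the two ends of the path, in electronic energy at ωB97M-V/def2-TZVP//B3LYP-D3(BJ)/def2-SVP in the gas phase. The geometry method shows a reaction energy that comes to -21.7 kcal/mol between the minima at the two ends of the path, in electronic energy at B3LYP-D3(BJ)/def2-SVP in the gas phase. The two sides stand at a reaction energy that comes to -35.2 kcal/mol between the separate, relaxed molecules of the two sides, in electronic energy at ωB97M-V/def2-TZVP//B3LYP-D3(BJ)/def2-SVP in the gas phase. The blind forecast of -27.0 kcal/mol for the reaction energy in electronic energy between the separate, relaxed molecules of the two sides at ωB97M-V/def2-TZVP//B3LYP-D3(BJ)/def2-SVP in the gas phase lies 8.2 kcal/mol over the calculated value.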